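What sits at the reacting atoms? The six-membered ring of `C[c:6]1[n:10][n:8][cH:5][n:9][n:4]1` holds four nitrogens and two carbons. C6 bears a methyl group and C5 bears a hydrogen. These two carbons stand opposite each other across the ring, with N4 and N9 on one side and N10 and N8 on the other. The partner `O=C[CH:1]=[CH2:3]` is an alkene with the two ends C1 and C3. C1 bears an aldehyde group, and C3 is a plain methylene end.

What is drawn between the two? The drawing gives `C[c:6]1[n:10][n:8][cH:5][n:9][n:4]1.O=C[CH:1]=[CH2:3]>>C[C@:6]12[N:10]=[N:8][C@H:5]([N:9]=[N:4]1)[C@@H:1](C=O)[CH2:3]2`.

As drawn, from left to right, this step is a Diels-Alder reaction of an azine with an alkene.

Which bonds have to change? C6-C3 and C5-C1 form. C3-C1 drops to a single bond. N4-N9 and N10-N8 rise to double bonds, and the four ring bonds C6-N4, C6-N10, N9-C5 and N8-C5 drop to single bonds. No bond breaks outright as drawn. The methyl group and the aldehyde group ride along on the atoms that carry them. In the drawn product C6 and C5 are bridgeheads, joined by two nitrogen bridges and by the carbon bridge of C3 and C1.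

How high should the climb be? The forecaster reasoned that the aldehyde group would leave the alkene poor in electrons. The ring should want an electron-rich partner, so the forecaster expected a mismatch that would show in the barrier. The forecaster thought that the methyl group on C6 would push in some electron density and would not change the mismatch.

Which new bond should come first? The forecaster reasoned that C6 would become a quaternary centre. Its slightly greater electron density should also hold back C6-C3, and C5-C1 should then change before it.

Where should the top of the path lie, and how many stages should there be? The forecaster expected a strongly exothermic step from the two new carbon-carbon bonds, and it reasoned that the transition state should be early. The path should run in one stage, with both bonds forming in a single concerted event and no intermediate.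

Now the calculation. The level is B3LYP-D3(BJ)/def2-SVP in the gas phase and the energies are given in electronic energy, unless something else is named; a barrier is counted from the complex of the two partners. Bond orders are Wiberg bond orders in the IAO basis and charges are IAO charges.

Where does the top of the path lie? The two forming bonds are the place to look: at 54% of the stretch of the path in which the bonds change the electronic energy at B3LYP-D3(BJ)/def2-SVP in the gas phase is 16.2 kcal/mol above the complex of the two partners, with C6-C3 at 2.09 Å (bond order 0.40), C5-C1 at 2.15 Å (0.35). The transition state lies at 54% of the stretch of the path in which the bonds change. On its position, the blind forecast that the transition state would be early does not hold: judged by how far the bond changes have come, the transition state is central.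

How high is that top? The saddle point carries a barrier of 16.2 kcal/mol in electronic energy above the complex of the two partners at B3LYP-D3(BJ)/def2-SVP in the gas phase. Right beside it stands a barrier of 18.1 kcal/mol in electronic energy above the complex of the two partners at ωB97M-V/def2-TZVP//B3LYP-D3(BJ)/def2-SVP in the gas phase. For the height of the climb, the blind forecast of 22.0 kcal/mol for the barrier in electronic energy above the complex of the two partners at B3LYP-D3(BJ)/def2-SVP in the gas phase lies 5.8 kcal/mol over the calculated value.

Do the two new bonds change in one movement or one after the other? C6-C3 and C5-C1 are about equally far along at the transition state. C6-C3 reaches half of its change at 59% of the stretch of the path in which the bonds change, and C5-C1 reaches half of its change at 62% of that stretch. As for the sequence, the blind forecast that C5-C1 would change before C6-C3 along the path stays open: the calculation does not settle it.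

How many stages does the path pass through? The forecast that the path would run in one stage holds: the path runs in one stage.

What stands beyond the top? The same two distances come next: at 95% of the stretch of the path in which the bonds change the electronic energy at B3LYP-D3(BJ)/def2-SVP in the gas phase is 6.3 kcal/mol below the complex of the two partners, with C6-C3 at 1.66 Å (bond order 0.87), C5-C1 at 1.72 Å (0.82). At 95% of that stretch the path is not yet at its end: the energy there lies 6.0 kcal/mol above the minimum at the product end of the path. The step closes with a reaction energy in electronic energy between the minima at the two ends of the path at B3LYP-D3(BJ)/def2-SVP in the gas phase that comes to -12.3 kcal/mol. For steps of this kind the more reliable ωB97M-V/def2-TZVP puts the reaction energy about 6 kcal/mol lower than B3LYP-D3(BJ)/def2-SVP does, which would make it about -18 kcal/mol for this step.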